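Where lies the ring of atoms in which the bonds change? It lies between the two molecules of this reaction: `Cl/[CH:6]=[CH:7]/[CH:1]=[CH2:3].C1CC1[CH:9]=[O:2]>>Cl[C@H:6]1[CH:7]=[CH:1][CH2:3][O:2][C@H:9]1C1CC1`.

The step drawn here, read from left to right, is a hetero-Diels-Alder reaction of a diene with a heterodienophile.

What are the two molecules? The diene `[CH2:3]=[CH:1]/[CH:7]=[CH:6]/Cl` is a chlorinated butadiene, the chain C6, C7, C1, C3 with its double bonds at C6-C7 and C1-C3; chlorine sits on C6, and C3 is a methylene end. The other molecule, `[O:2]=[CH:9]C1CC1`, is cyclopropanecarbaldehyde: C9 carries a hydrogen and the cyclopropyl group and is double-bonded to O2.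

Which atoms make up the ring? At the saddle point the reacting atoms C6, C7, C1, C3, O2 and C9 form a ring of six atoms, endo with the cyclopropyl group as reference.

Which bonds change? Two bonds form: C6-C9 joins the chlorine-bearing end of the diene to the aldehyde carbon, and C3-O2 joins the methylene end to the oxygen. C9-O2, C6-C7 and C1-C3 each drop to a single bond, and C7-C1 rises to a double bond.

What is new in the product? The molecule `Cl[C@H:6]1[CH:7]=[CH:1][CH2:3][O:2][C@H:9]1C1CC1` has a six-membered ring with O2 as its one oxygen. In that ring C6 bears chlorine and hydrogen, and C9 bears the cyclopropyl group and hydrogen.

The two barriers are taken from the separated molecules; one level serves throughout, B3LYP-D3(BJ)/def2-SVP in the gas phase, for geometries and harmonic frequencies too; in this class two molecules meet at the saddle point.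

A barrier with zero-point energy is the electronic barrier plus the change in the energy that vibrations retain at absolute zero.

In electronic energy the barrier is 21.9 kcal/mol, with zero-point energy 24.0 kcal/mol: this step's correction comes to +2.1 kcal/mol.

630 steps of the class are counted: their median correction is +2.0 kcal/mol, and four of five run from +1.4 kcal/mol to +2.5 kcal/mol; this step's correction lies inside that range.

A margin of 0.6 kcal/mol around the electronic barrier plus 2.0 kcal/mol took in at least four in five of these steps: keep it for a further step.

On this step the rule predicts 23.9 kcal/mol, the calculation finds 24.0 kcal/mol, 0.1 kcal/mol away, inside the margin.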